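`c1cc([C:4]([CH:10]=[C:3]=[O:5])=[O:6])co1.C[C:9](C(F)(F)F)=[O:8]`

Start with the bonds to be made and broken at O6, C9, C3 and O8, and start from the drawing: `c1cc([C:4]([CH:10]=[C:3]=[O:5])=[O:6])co1.C[C:9](C(F)(F)F)=[O:8]>>C[C@@:9]1(C(F)(F)F)[O:6][C:4](c2ccoc2)=[CH:10][C:3](=[O:5])[O:8]1`. As drawn, from left to right, this step is a [4+2] cycloaddition of an alpha-oxoketene with a carbonyl compound to a 1,3-dioxin-4-one.

Which bonds are new on the product side? O6-C9 forms, and C3-O8 forms. Which bonds are gone? Every pair of atoms bonded on the left is still bonded on the right, and what you lose are double bonds. C9-O8 drops to a single bond. O6-C4 drops to a single bond. C10-C3 drops to a single bond. C4-C10 rises to a double bond.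

What are the molecules? The left-hand partner with the furan ring is a ketene: C3 has double bonds to C10 and to O5. C10 carries one hydrogen and joins C4, a ketone carbon with its double bond to O6. C4 also bears the furan ring, attached at a ring carbon that has no bond to the ring oxygen. The other partner is a ketone, and you find a methyl group and a trifluoromethyl group on its carbonyl carbon, C9.

And the right-hand side? It holds one molecule, with a new six-membered ring that contains two oxygen atoms. Go round that ring and you meet C9, O6, C4, C10, C3 and O8, and O8 closes back onto C9. C3 is a carbonyl carbon, with O5 outside the ring. C9 now has four different groups, and the drawing gives it one configuration.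

Reaction energies are differences between the separate, relaxed molecules of the two sides; the comparison is of electronic energies in the gas phase; the geometries come from B3LYP-D3(BJ)/def2-SVP and stay the same at both levels. From B3LYP-D3(BJ)/def2-SVP to B3LYP-D3(BJ)/def2-TZVP this step's reaction energy goes from -33.7 kcal/mol to -24.6 kcal/mol; that is a shift of +9.1 kcal/mol. Within the class, over 473 counted steps, shifts run from +6.4 kcal/mol to +9.2 kcal/mol in eight cases of ten, with a median of +7.6 kcal/mol; this step is among those counted and lies inside that span. On a further step of the class, the estimate of the reaction energy at B3LYP-D3(BJ)/def2-TZVP is the value at B3LYP-D3(BJ)/def2-SVP plus 7.6 kcal/mol, usually to within 1.6 kcal/mol, that span's farthest reach from its median; the margin is on the shift between the two levels alone, not on how accurate either level is. This step by the rule: -33.7 kcal/mol plus 7.6 kcal/mol comes to -26.1 kcal/mol; the value computed at B3LYP-D3(BJ)/def2-TZVP is -24.6 kcal/mol; the difference, 1.5 kcal/mol, is inside the margin.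

How often such an estimate holds was counted on some computed cases of the class; for further cases it may hold less often.

On the same geometries the more reliable ωB97M-V/def2-TZVP gives this step a reaction energy of -30.7 kcal/mol.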